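Let us put the step on the board: `C1CC1[C:2]([CH:8]=[CH2:9])=[N+:6]=[N-:5]>>C1CC1[C:2]1=[CH:8][CH2:9][N:5]=[N:6]1`. At first sight the forecaster thought of N5 swinging onto C9 to close a ring. The step drawn here, read from left to right, is a 1,5-electrocyclisation of a vinyldiazo compound to a 3H-pyrazole. We read the drawing slowly. C2 carries the cyclopropyl group, the vinyl group and the diazo unit, with N6 bonded to C2 and N5 standing at the end of that unit. C9 is the methylene end of the vinyl group. The drawn product has a five-membered ring with the cyclopropyl group on it. In this step C9-N5 forms, C8-C2 rises to a double bond, and C9-C8 and C2-N6 each drop to a single bond.

What would we make of this with only the structures in hand? The forecaster reasoned that six electrons should move in this closure. It reasoned that the cyclopropyl group should be a spectator and a mild donor, which should raise the barrier only marginally. The approach of N5 to C9 should meet no obstruction, with no substituent there to stand in the way. The reactant should already be a conjugated and nearly planar system. Bending the diazo group out of line should cost little, and rotating the vinyl unit should cost little as well. From these points the forecaster inferred a value for the barrier. The forecaster also expected the new bond to stay long at the transition state, with the sigma bond only partly made. The forecaster concluded that the transition state should lie early, because the product should be considerably more stable than the reactant and the new bond should be far from complete.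

Now we go to the calculation. The level is ωB97M-V/def2-TZVP//B3LYP-D3(BJ)/def2-SVP in the gas phase and the energies are given in electronic energy, unless something else is named; a barrier is counted from the minimum at the reactant end of the path. The path runs in one stage. The balance of the whole step comes to a -17.4 kcal/mol reaction energy in electronic energy between the minima at the two ends of the path at ωB97M-V/def2-TZVP//B3LYP-D3(BJ)/def2-SVP in the gas phase. How high is the climb? With the saddle point and the minima on both sides kept as optimised at B3LYP-D3(BJ)/def2-SVP, the barrier in electronic energy above the minimum at the reactant end of the path in the gas phase comes to 24.2 kcal/mol at B3LYP-D3(BJ)/def2-SVP, 26.0 kcal/mol at ωB97X-D/6-311+G(d,p), 26.5 kcal/mol at ωB97X-D/def2-SVP, 26.6 kcal/mol at ωB97X-D/def2-TZVP and 25.0 kcal/mol at ωB97M-V/def2-TZVP. The blind forecast of 20.0 kcal/mol for the barrier in electronic energy above the minimum at the reactant end of the path at ωB97M-V/def2-TZVP//B3LYP-D3(BJ)/def2-SVP in the gas phase lies 5.0 kcal/mol under the calculated value.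

Now we look at the new bond itself. Its length settles at a C9-N5 distance of 1.47 Å at the product end of the path. On the way there the calculation has a C9-N5 distance of 2.24 Å at the transition state. The forecast of 2.20 Å for C9-N5 is 0.04 Å shorter than the calculated value and counts as a hit.

We turn from lengths to electrons. By bond order is meant the Wiberg bond order in the IAO basis, by charge the IAO charge, at B3LYP-D3(BJ)/def2-SVP. The two reacting ends carry charges, and we set each beside its starting value. C9 has a charge of -0.33 e on C9 at the reactant end of the path and a charge of -0.34 e on C9 at the transition state. N5 has a charge of -0.13 e on N5 at the reactant end of the path and a charge of -0.10 e on N5 at the transition state. Around the ring the bond orders come out as C9-N5 with a bond order of 0.44, C8-C2 with a bond order of 1.41 and C9-C8 with a bond order of 1.46. Beside them stands N6-N5 with a bond order of 2.11. C9-N5 has covered 38% of the way to its product bond order. On the position along the path, the blind forecast that the transition state would be early holds: the saddle point is early.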